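How far off was a blind forecast of this reaction, item by item?

Begin with what the forecaster could see, and what not. The forecaster could see the structures, the bonds that change, the level and the medium, and it could see no number from the calculation. The reaction in front of it was this one: `C[Si](C)(C)[N:8]=[N+:4]=[N-:1].Fc1c(F)c(F)c([C:2]#[CH:6])c(F)c1F>>C[Si](C)(C)[n:8]1[n:4][n:1][c:2](-c2c(F)c(F)c(F)c(F)c2F)[cH:6]1`.

The step drawn here, read from left to right, is a 1,3-dipolar cycloaddition of an azide to an alkyne.

Partner A is `C[Si](C)(C)[N:8]=[N+:4]=[N-:1]`, which bears N1, N4 and N8, and partner B is `[CH:6]#[C:2]c1c(F)c(F)c(F)c(F)c1F`, which bears C2 and C6.

Read the drawing first. N8 carries the trimethylsilyl group, C2 carries the pentafluorophenyl ring and C6 carries a hydrogen. Two new bonds are drawn, N8-C6 and N1-C2. The product holds a ring of five atoms, made of N8, N4, N1, C2 and C6.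

Now follow the forecaster from those structures. The forecaster reasoned that the pentafluorophenyl ring would pull electrons out of the alkyne, and that N1 should attack C2, mistaking N1 for the nucleophilic end, which in an azide is the substituted nitrogen, N8. The forecaster argued that the silyl group would make N8 less nucleophilic and should hold back its bond to C6. It expected N1-C2 to be the shorter forming bond at the transition state and N8-C6 the longer one. The forecaster thought that the electron-poor alkyne should need a somewhat smaller climb than an unactivated alkyne. It judged that the two fluorine atoms flanking the link to C2 and the silyl group would take back part of that gain. The forecaster expected the ring to be unfinished at the transition state and both partners to keep much of their original bonding, so that the transition state should lie early rather than central.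

Now take the calculation, one question at a time, starting with the path itself. The path runs in one stage, through a saddle point with a single imaginary frequency of 458i cm-1.

What do the two forming bonds look like there? The optimised structure has N8-C6 measuring 2.06 Å at the transition state; the forecast of 2.35 Å for N8-C6 turned out 0.29 Å too long.

Its other forming bond comes out with N1-C2 measuring 2.27 Å. The forecast of 2.15 Å for N1-C2 turned out 0.12 Å too short, which counts as a hit. But the guess that N1-C2 would be the shorter forming bond does not hold.

For comparison, look at the finished ring, which has N8-C6 measuring 1.36 Å at the product end of the path and N1-C2 measuring 1.37 Å.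

How far have the bonds come at the saddle point? The charges are IAO charges and the bond orders are of Wiberg's kind, in the IAO basis, at B3LYP-D3(BJ)/def2-SVP. The computed structure carries an N8-C6 bond order of 0.35 at the transition state and an N1-C2 bond order of 0.27. Within the old framework of the two partners it carries an N8-N4 bond order of 1.48, an N4-N1 bond order of 2.14 and a C6-C2 bond order of 2.47. N8-C6 stands at 27% of its change in bond order, and N1-C2 stands at 20% of its change in bond order. The two forming bonds have made 24% of their change in bond order on average. On the look of the transition state, the blind forecast that the transition state would be early holds: the transition state is early.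

Energy is the remaining question. The setting, unless another is named: enthalpy, ωB97M-V/def2-TZVP//B3LYP-D3(BJ)/def2-SVP, the gas phase, with a barrier measured from the complex of the two partners. Start with what each partner pays to reach the saddle point: the electronic distortion energy of partner B at B3LYP-D3(BJ)/def2-SVP in the gas phase, 9.8 kcal/mol, is smaller than that of partner A, 18.9 kcal/mol. Opposite that cost stands an electronic interaction energy of -13.0 kcal/mol between the two distorted partners at the transition state at B3LYP-D3(BJ)/def2-SVP in the gas phase.

The step as a whole comes with a reaction energy of -60.8 kcal/mol in enthalpy between the minima at the two ends of the path at ωB97M-V/def2-TZVP//B3LYP-D3(BJ)/def2-SVP in the gas phase.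

What remains is the climb itself. In the calculation, the barrier in enthalpy above the complex of the two partners in the gas phase, always with the saddle point and the minima on both sides as optimised at B3LYP-D3(BJ)/def2-SVP, comes to 24.5 kcal/mol at B3LYP-D3(BJ)/def2-SVP, 23.6 kcal/mol at B3LYP-D3(BJ)/6-31G(d), 24.4 kcal/mol at B3LYP-D3(BJ)/def2-TZVP, 22.9 kcal/mol at PBE0-D3(BJ)/def2-SVP and 25.6 kcal/mol at ωB97M-V/def2-TZVP. The blind forecast of 22.0 kcal/mol for the barrier in enthalpy above the complex of the two partners at ωB97M-V/def2-TZVP//B3LYP-D3(BJ)/def2-SVP in the gas phase turned out 3.6 kcal/mol too low.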